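`CC(C)(C)[C@H]1C[C@H:3]2[CH:8]=[N:1][C@@H:4]1[N:6]=[N:9]2`

A: Two bonds have to break, C3-N9 and N6-C4, and no bond between separate atoms forms. The rest is a change of bond order: N9-N6 rises to a triple bond, C3-C8 rises to a double bond, C4-N1 rises to a double bond, and N1-C8 drops to a single bond.

B: What does that look like on the whole molecule?

A: The reactant is `CC(C)(C)[C@H]1C[C@H:3]2[CH:8]=[N:1][C@@H:4]1[N:6]=[N:9]2`, a bicycle with C3 and C4 as its bridgeheads. Three bridges of two atoms each join them: N9 and N6, C8 and N1, and a methylene with the carbon that carries the tert-butyl group. Cutting the first bridge out releases `N#N` and leaves `CC(C)(C)[C@@H]1C=NC=CC1`, which keeps a six-membered ring.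

B: The tert-butyl carbon is bound to C4, and the methylene to C3. Now the open questions: how high is the saddle point of this loss of nitrogen, and how much does that figure move when the same structures go to other levels?

A: Throughout, the level is ωB97M-V/def2-TZVP//B3LYP-D3(BJ)/def2-SVP in the gas phase and the energies are given in electronic energy, unless something else is named; a barrier is counted from the reactant at its lowest located minimum.

B: Then what does the calculation find for this loss of nitrogen?

A: The bicycle has to pass a barrier of 10.7 kcal/mol in electronic energy above the reactant at its lowest located minimum at ωB97M-V/def2-TZVP//B3LYP-D3(BJ)/def2-SVP in the gas phase.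

B: That is one figure for one saddle point. What do the other levels make of it?

A: Side by side, the barrier in electronic energy above the reactant at its lowest located minimum in the gas phase, always with the saddle point and the minima on both sides as optimised at B3LYP-D3(BJ)/def2-SVP, comes to 7.5 kcal/mol at B3LYP-D3(BJ)/def2-SVP, 7.3 kcal/mol at B3LYP-D3(BJ)/6-31G(d), 9.6 kcal/mol at M06-2X/6-311+G(d,p), 10.2 kcal/mol at PBE0-D3(BJ)/def2-TZVP and 10.7 kcal/mol at ωB97M-V/def2-TZVP.

B: Take the level of the geometries as the reference. What is the shift to the first of the others?

A: Going from B3LYP-D3(BJ)/def2-SVP to B3LYP-D3(BJ)/6-31G(d)//B3LYP-D3(BJ)/def2-SVP, in electronic energy in the gas phase, moves the barrier, counted from the reactant at its lowest located minimum, by 0.2 kcal/mol, which counts as about the same.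

B: And the next one?

A: Going from B3LYP-D3(BJ)/def2-SVP to M06-2X/6-311+G(d,p)//B3LYP-D3(BJ)/def2-SVP, in electronic energy in the gas phase, raises the barrier, counted from the reactant at its lowest located minimum, by 2.1 kcal/mol.

B: One more, with the third functional.

A: Going from B3LYP-D3(BJ)/def2-SVP to PBE0-D3(BJ)/def2-TZVP//B3LYP-D3(BJ)/def2-SVP, in electronic energy in the gas phase, raises the barrier, counted from the reactant at its lowest located minimum, by 2.7 kcal/mol.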